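The groups on and next to the reacting atoms can be read from the reaction as drawn, `C/[N+:8]([CH2-:3])=[CH:2]/c1ccc(F)cc1.Cl[C:6]#[CH:1]>>C[N:8]1[CH2:3][C:6](Cl)=[CH:1][C@H:2]1c1ccc(F)cc1`. The step drawn here, read from left to right, is a 1,3-dipolar cycloaddition of an azomethine ylide to an alkyne. In the ylide `[CH2-:3]/[N+:8](C)=[CH:2]\c1ccc(F)cc1`, C2 carries one hydrogen and a para-fluorophenyl group and stands double-bonded to N8. N8 bears a methyl group and a formal positive charge, and C3 is a methylene end with a formal negative charge, singly bonded to N8. The alkyne `[CH:1]#[C:6]Cl` is chloroacetylene: C6 carries the chlorine, C1 carries one hydrogen, and C1-C6 is a triple bond. The product `C[N:8]1[CH2:3][C:6](Cl)=[CH:1][C@H:2]1c1ccc(F)cc1` is a neutral five-membered ring containing one nitrogen atom. Two bonds form. The new bond C2-C1 links the aryl-bearing carbon of the ylide to the hydrogen-bearing carbon of the alkyne, and the new bond C3-C6 links the methylene end to the chlorine-bearing carbon. C2-N8 drops to a single bond. C1-C6 is a double bond in the product. Both formal charges are gone from the product as drawn. C2 is a stereocentre in the product, drawn as a single configuration, with its hydrogen, the aryl group, N8 and C1 around it. By reaction energy is meant the difference between the separate, relaxed molecules of the two sides; electronic energies in the gas phase are used throughout; the two levels differ in how the energy is computed, not in the structures: the geometries are those of B3LYP-D3(BJ)/def2-SVP. For this step the calculation gives a reaction energy of -87.1 kcal/mol at M06-2X/def2-TZVP and of -93.7 kcal/mol at ωB97M-V/def2-TZVP; the shift is -6.6 kcal/mol. In this class, with 482 steps counted, the shift has a median of -5.5 kcal/mol, eight of ten from -6.7 kcal/mol to -4.3 kcal/mol; among those counted, this step lies inside that span. With a further step of this class in hand, the estimate of the reaction energy at ωB97M-V/def2-TZVP is the value at M06-2X/def2-TZVP less 5.5 kcal/mol, usually to within 1.2 kcal/mol, that span's farthest reach from its median; it is the shift's spread that the margin measures: how near either level comes to the true value is another matter. Applied to this step, the rule turns -87.1 kcal/mol into -92.6 kcal/mol (less 5.5 kcal/mol); the value computed at ωB97M-V/def2-TZVP is -93.7 kcal/mol; the difference, 1.1 kcal/mol, is inside the margin.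

How often such an estimate holds was counted on some computed cases of the class; for further cases it may hold less often.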